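How high is the barrier when this ring radical meets methyl acrylate, and how long is the forming bond at the transition state?

On seeing `c12ccc(c(c2cccc1)[C@@H]1SC[CH:7][NH:4]1)O.[CH2:6]=[CH:9]C(OC)=O>>Oc1c([C@@H]2SC[C@@H:7]([CH2:6][CH:9]C(OC)=O)[NH:4]2)c2c(cccc2)cc1` the forecaster thought that the radical at C7 would be strongly nucleophilic. The step is an addition of a carbon radical to an alkene with an acceptor group. In the drawing, C7-C6 forms and C6-C9 falls to a single bond.

Let me walk you through the forecaster's reasoning before we look at any number. It reasoned that the lone pair on N4 would donate into the singly occupied orbital at C7. The forecaster pictured the acrylate as a matching electron-poor partner. It expected attack at the terminal carbon C6 to give a delocalised radical next to the carbonyl. Polar charge transfer into the acrylate should lower the barrier. A new carbon-carbon sigma bond gained for a pi bond should make the step clearly exothermic. The forecaster concluded that these two factors would give an early transition state with a long forming bond.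

Then it weighed the other side. The forecaster reasoned that part of the stabilisation from nitrogen would be lost on addition. It also expected some hindrance at C7 from the neighbouring ring atoms. The forecaster assumed that the two partners would first sit bound together. That binding should come from a weak contact of the ring amine or the naphthol hydroxyl group with the ester carbonyl. It reasoned that part of this binding would be lost at the transition state, and that this loss would raise the barrier. The forecaster ended with one figure for the barrier and one for C7-C6.

Now let us see what the calculation says. The neural network potential OrbMol v2 produced both energies and geometries. Counting starts at the complex of both partners, in gas-phase electronic energy.

Take the energy of the whole step to begin with: the computation returns a -19.6 kcal/mol reaction energy, from the first minimum to the last. Your first question concerns the climb, and here the step has a 2.3 kcal/mol barrier. The blind forecast of 7.0 kcal/mol for the barrier came out 4.7 kcal/mol too high. A single conformer and arrangement of the partners was followed, and a lower one is not ruled out.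

On to the geometry, one bond at a time. For the alkene bond, the reactant has C6-C9 of length 1.33 Å at the path's reactant end, the transition state a C6-C9 distance of 1.36 Å at the transition state and the product a C6-C9 distance of 1.48 Å at the path's product end. Inside the ring, the reactant has N4-C7 at 1.38 Å at the path's start, the transition state an N4-C7 distance of 1.36 Å at the saddle point and the product an N4-C7 distance of 1.45 Å at the product end.

That leaves your second question, the new bond. The product shows C7-C6 of length 1.56 Å at the end of the path. The transition state has a C7-C6 separation of 2.38 Å in the transition structure. The guess of 2.33 Å for C7-C6 proved 0.05 Å too short. The potential approximates ωB97M-V with def2-TZVPD.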